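Question: how high is the barrier of the hydrogen shift that turns `[CH:9]1=[CH:4][CH:2](C2CCC2)[CH:1]=[CH:6]1` into `C1=CCC(C2CCC2)=C1`, and what does that number depend on?

Start with the drawn structures. The reactant is a five-membered carbon ring with two double bonds, C4-C9 and C6-C1, and one saturated carbon, C2. That carbon C2 bears the hydrogen H2 and a cyclobutyl group. Its ring neighbours are C4 and C1. In the labelled reaction `C1CC([C@@H:2]2[CH:4]=[CH:9][CH:6]=[CH:1]2)C1>>C1CC([C:2]2=[CH:4][CH:9]=[CH:6][CH2:1]2)C1` the bond H2-C2 breaks and the bond H2-C1 forms. Within the ring, C2-C4 rises to a double bond, C4-C9 drops to a single bond, C9-C6 rises to a double bond and C6-C1 drops to a single bond. The saturated ring position has thus moved from C2 to C1, and the cyclobutyl group now stands on a carbon of the diene.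

From these structures the forecaster pictured a pericyclic hydrogen shift in one event, with six electrons moving in a cycle. It reasoned that such a cyclic arrangement should keep the cost of the bridging hydrogen moderate, and that the alkyl group might trim it slightly. For the reaction energy the forecaster argued from the position of the cyclobutyl group. An alkyl group on a double bond should stabilise a molecule compared with one on a saturated carbon, so the product was expected to be the more stable isomer.

Now an energy is needed, and its convention comes with it: what follows is electronic energy at ωB97M-V/def2-TZVP on geometries from B3LYP-D3(BJ)/def2-SVP in the gas phase wherever nothing else is named, with each barrier counted from the reactant at its lowest located minimum. For the climb to the saddle point the calculation gives a barrier in electronic energy above the reactant at its lowest located minimum at ωB97M-V/def2-TZVP//B3LYP-D3(BJ)/def2-SVP in the gas phase that comes to 25.0 kcal/mol. The blind forecast of 25.5 kcal/mol for the barrier in electronic energy above the reactant at its lowest located minimum at ωB97M-V/def2-TZVP//B3LYP-D3(BJ)/def2-SVP in the gas phase was 0.5 kcal/mol too high, which counts as a hit. Across the whole step the result is a reaction energy in electronic energy between the separate, relaxed molecules of the two sides at ωB97M-V/def2-TZVP//B3LYP-D3(BJ)/def2-SVP in the gas phase that comes to -2.3 kcal/mol. Regarding this second quantity, the blind forecast of -3.0 kcal/mol for the reaction energy in electronic energy between the separate, relaxed molecules of the two sides at ωB97M-V/def2-TZVP//B3LYP-D3(BJ)/def2-SVP in the gas phase was 0.7 kcal/mol too low, which counts as a hit.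

The same saddle point can be quoted with other numbers. Turning to the level of theory, with the saddle point and the minima on both sides kept as optimised at B3LYP-D3(BJ)/def2-SVP, the barrier in electronic energy above the reactant at its lowest located minimum in the gas phase comes to 24.6 kcal/mol at B3LYP-D3(BJ)/def2-SVP, 24.4 kcal/mol at M06-2X/6-311+G(d,p), 23.9 kcal/mol at M06-2X/def2-TZVP, 24.1 kcal/mol at ωB97X-D/def2-SVP and 25.0 kcal/mol at ωB97M-V/def2-TZVP. Against the level of the geometry itself, going from B3LYP-D3(BJ)/def2-SVP to M06-2X/6-311+G(d,p)//B3LYP-D3(BJ)/def2-SVP, in electronic energy in the gas phase, moves the barrier, counted from the reactant at its lowest located minimum, by 0.2 kcal/mol, which counts as about the same. Next, going from B3LYP-D3(BJ)/def2-SVP to M06-2X/def2-TZVP//B3LYP-D3(BJ)/def2-SVP, in electronic energy in the gas phase, moves the barrier, counted from the reactant at its lowest located minimum, by 0.7 kcal/mol, which counts as about the same. Likewise, going from B3LYP-D3(BJ)/def2-SVP to ωB97X-D/def2-SVP//B3LYP-D3(BJ)/def2-SVP, in electronic energy in the gas phase, moves the barrier, counted from the reactant at its lowest located minimum, by 0.5 kcal/mol, which counts as about the same.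

The medium comes at the end. With toluene, going from the gas phase to a conductor-like polarizable continuum model of toluene at B3LYP-D3(BJ)/def2-SVP, in electronic energy, moves the barrier, counted from the reactant at its lowest located minimum, by 0.5 kcal/mol, which counts as about the same, and going from the gas phase to the SMD (solvation model based on density) continuum model of toluene at B3LYP-D3(BJ)/def2-SVP, in electronic energy, moves the barrier, counted from the reactant at its lowest located minimum, by 0.8 kcal/mol, which counts as about the same. With acetonitrile, going from the gas phase to a conductor-like polarizable continuum model of acetonitrile at B3LYP-D3(BJ)/def2-SVP, in electronic energy, moves the barrier, counted from the reactant at its lowest located minimum, by 0.9 kcal/mol, which counts as about the same. In the other model of that solvent, going from the gas phase to the SMD (solvation model based on density) continuum model of acetonitrile at B3LYP-D3(BJ)/def2-SVP, in electronic energy, lowers the barrier, counted from the reactant at its lowest located minimum, by 1.5 kcal/mol.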